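Student: What has to happen for these two molecules to become one ring, and how high is the climb on the way there?

Tutor: Good question, and it is best taken slowly. Begin with the bonds to be made in `[CH:6]#[N+:9][CH2-:3].CC(=O)N(C)[CH:8]=[CH2:4]>>CC(=O)N(C)[C@@H:8]1[CH:6]=[N:9][CH2:3][CH2:4]1`: C6-C8 forms and C3-C4 forms. Nothing is drawn as breaking outright, while C8-C4 drops to a single bond and C6-N9 drops from a triple to a double bond.

As drawn, from left to right, this step is a 1,3-dipolar cycloaddition of a nitrile ylide to an alkene.

Take the two molecules in turn. In `[CH:6]#[N+:9][CH2-:3]` there is a chain of three heavy atoms: C6 is the terminal carbon with one hydrogen, N9 is the central nitrogen with the positive charge, and C3 is the methylene end with the negative charge. In `[CH2:4]=[CH:8]N(C)C(C)=O` the double bond joins C8 and C4. C8 carries the amide nitrogen, which also bears a methyl group and an acetyl group, and C4 is the terminal methylene carbon.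

Now put them side by side. C6 and C3 are the two ends of the chain, and C8 and C4 are the two carbons of the double bond, so each end of the chain meets one alkene carbon. Walk round the new ring with your finger: C8 to C6, C6 to N9, N9 to C3, C3 to C4, and C4 back to C8. The ring of the drawn product has five members. The amide nitrogen stays on C8 and ends up as a substituent on that ring.

To put numbers on all this, we need one convention for energies: what follows is electronic energy at B3LYP-D3(BJ)/def2-SVP in the gas phase, with each barrier counted from the complex of the two partners, wherever nothing else is named. For the bonds there is a second one: the bond orders are of Wiberg's kind, in the IAO basis and the charges are IAO charges.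

Keep your eye on the pairs C6-C8 and C3-C4. Once 2% of the stretch of the path in which the bonds change lies behind, the electronic energy at B3LYP-D3(BJ)/def2-SVP in the gas phase has come to 6.5 kcal/mol above the complex of the two partners; C6-C8 measures 2.82 Å (bond order 0.05), C3-C4 measures 2.71 Å (0.06).

Where does the transition state lie? The transition state is reached at 34% of the stretch of the path in which the bonds change.

How high does it stand? In the calculation, the climb comes out as a 13.1 kcal/mol barrier in electronic energy above the complex of the two partners at B3LYP-D3(BJ)/def2-SVP in the gas phase. Beside it stands a 14.2 kcal/mol barrier in electronic energy above the complex of the two partners at ωB97M-V/def2-TZVP//B3LYP-D3(BJ)/def2-SVP in the gas phase.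

How far have the new bonds come at that transition state? At the transition state the two forming bonds stand, on average, at 28% of their change in bond order; under 40% counts as early and over 60% as late, so it is early; the per cent of the stretch measures something else, the place on the way. The path has a single stage.

Return now to the pair C6-C8 and C3-C4. Once 99% of the stretch of the path in which the bonds change lies behind, the electronic energy at B3LYP-D3(BJ)/def2-SVP in the gas phase has come to 44.1 kcal/mol below the complex of the two partners; C6-C8 measures 1.74 Å (bond order 0.88), C3-C4 measures 1.58 Å (0.98).

The path goes on beyond the point at 99% of that stretch: the energy there is still 12.4 kcal/mol above the minimum at the product end of the path. The calculation puts the step at a -56.5 kcal/mol reaction energy in electronic energy between the minima at the two ends of the path at B3LYP-D3(BJ)/def2-SVP in the gas phase. On the same geometries the more reliable ωB97M-V/def2-TZVP gives this step a reaction energy of -65.1 kcal/mol.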